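As drawn, the reaction `C=C/[CH:4]=[N+:5](/C)[CH2-:1].C[Se][CH:2]=[CH2:6]>>C=C[C@@H:4]1[N:5](C)[CH2:1][C@@H:2]([Se]C)[CH2:6]1` has groups at some of its reacting atoms and none at others. In the azomethine ylide `C=C/[CH:4]=[N+:5](/C)[CH2-:1]`, C4 carries one hydrogen and a vinyl group and is joined by a double bond to N5. N5 bears the formal positive charge and a methyl group. C1 is a methylene carbon with no other substituent, and it bears the formal negative charge. In the alkene `C[Se][CH:2]=[CH2:6]`, C2 carries one hydrogen and a selenium atom, which in turn bears a methyl group. C6, at the other end of the double bond, is a bare methylene end. The product is `C=C[C@@H:4]1[N:5](C)[CH2:1][C@@H:2]([Se]C)[CH2:6]1`.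

The step drawn here, read from left to right, is a 1,3-dipolar cycloaddition of an azomethine ylide to an alkene.

Two bonds form, C4-C6 and C1-C2, and each joins a carbon of the ylide to a carbon of the alkene. C4, with its vinyl group, is joined to the methylene end C6. The methylene carbon C1 is joined to C2, with its selenium group. C4-N5 drops to a single bond, and C6-C2 drops to a single bond. Between N5 and C1 the drawing has a single line on both sides. The formal charges are absent from the product, where N5 is a neutral amine nitrogen attached to three carbons: C4, C1 and its methyl group. Every atom of the two reactants stays in the product.

In the product, C4, N5, C1, C2 and C6 make up a saturated ring of five atoms, a pyrrolidine. This ring carries the vinyl group at C4, the methyl group at N5 and the selenium group at C2, while C1 and C6 are its methylene members. C6 stands between the two substituted carbons C4 and C2 on one side of the ring, and N5 and C1 stand between them on the other. The configuration is defined at C4 and at C2 as drawn.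

The drawings fix the connections at the two ends of the path, and how far C4-C6 and C1-C2 have come at the saddle point is a matter for the calculation. At the saddle point the reacting atoms form a ring of five atoms, endo.

Counted from the complex of the two partners, the energies are electronic, at B3LYP-D3(BJ)/def2-SVP in the gas phase; how far a bond has come is measured by the share made of its change in Wiberg bond order from end to end of the path. The step has a barrier of 3.2 kcal/mol and a reaction energy of -48.0 kcal/mol. The saddle point in numbers: C4-C6 2.44 Å (bond order 0.27) and C1-C2 2.37 Å (bond order 0.29). The 258 steps of its class, computed alike, have a median of 27% for how far the two forming bonds have come at the saddle point, and eight of ten lie between 20% and 30%; here it is 25% on the mean: this step lies inside that span. These steps split at their median reaction energy, -43.0 kcal/mol: the more downhill half has its saddle points at a median of 26%, the other half at 27%: in this class the two halves do not part clearly; this step is of the more downhill half. Its class beside two others computed alike, in the order of their median reaction energies; each gives that median and the median of how far the bonds have come at the saddle points: this step's class, 258 steps: -43.0 kcal/mol, 27%; a transfer of two hydrogens from formic acid to an imine, drawn as one step, 37 steps: -17.3 kcal/mol, 50%; a four-electron ring opening of a 1-azetine, 284 steps: -6.2 kcal/mol, 46%. B3LYP-D3(BJ)/def2-SVP puts this step's reaction energy too high: on the same geometries ωB97M-V/def2-TZVP gives -58.3 kcal/mol. At ωB97M-V/def2-TZVP the median reaction energy for this step's class would be about -52 kcal/mol in place of -43.0 kcal/mol.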